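In `c1([c:3]c(c(cc1)Oc1ccccc1Cl)Cc1[nH]c(=O)[nH]n1)OC[CH:4]=[CH2:6]>>c1cccc(c1Oc1c([c:3]2[C@@H:4]([CH2:6])COc2cc1)Cc1n[nH]c(=O)[nH]1)Cl`, one new bond has to be made, C4-C3, and C6-C4 drops to a single bond; the drawn structures show no bond breaking.

The step is an attack of an aryl radical on an allyl group that closes a five-membered ring.

Which groups stand on or next to the reacting atoms? C3 is a ring carbon with an open valence and no hydrogen. One neighbour bears the allyl oxygen, and the other bears the methylene group linked to the triazolone ring. The chlorophenoxy group stands on the next ring carbon beyond that methylene-bearing carbon. C4 is the inner alkene carbon, joined to the methylene group that carries the oxygen, and C6 is the terminal methylene carbon. Both reacting carbons lie in one molecule, tied together through the ether oxygen.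

What does the product look like? C4 is a ring member and a stereocentre there, and C6 stands outside the new ring as a methylene group with the unpaired electron.

How long are the two changing bonds at the transition state? Computed geometry gives a C4-C3 separation of 2.33 Å at the saddle, with a C6-C4 length of 1.34 Å in the transition state.

How do these lengths stand against the two sides of the step? The second bond appears as C6-C4 at 1.32 Å at the reactant end of the path and C6-C4 at 1.48 Å at the product end of the path. Beside them stands C4-C3 at 1.53 Å at the product end of the path.

How high is the climb? For the energies, barriers count from the minimum on the reactant side, as gas-phase electronic energy. Both energies and geometries stem from OrbMol v2, which is a neural network potential. The step has a 1.4 kcal/mol barrier. A single initial conformer stands behind the barrier.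

Where does the step finish? The calculation places it at a reaction energy of -34.6 kcal/mol between the path's two minima. The potential mimics ωB97M-V with def2-TZVPD.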